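What did the forecaster have in hand? It had the drawn reaction, `n1cnc(s1)C1C[N:3](CC#C)CCC=1.c1(ccc(cc1)F)[CH2:7][Br:5]>>C#CC[N@@+:3]1([CH2:7]c2ccc(F)cc2)CCC=C(c2ncns2)C1.[Br-:5]`, with the changing bonds named: N3-C7 forms and C7-Br5 breaks. It had no number from any calculation. The change drawn is a displacement of halide from an alkyl halide by a tertiary amine.

What can be read off the drawing? The substrate holds a six-membered ring with one nitrogen. That nitrogen, N3, has three carbon neighbours. C7 is a methylene carbon between the fluorinated benzene ring and Br5. In the product N3 carries four carbon neighbours and a formal positive charge, and Br5 stands apart as bromide.

The forecaster reasoned that two neutral partners must become an ion pair, with only the partners themselves to stabilise the growing charge. It thought the step hard for that reason. The forecaster argued that the benzylic position and the good leaving group should help. It judged N3 a somewhat weakened nucleophile, with the propargyl group and the thiadiazole both pulling electron density away. The forecaster concluded with one figure for the barrier from this balance. It expected C7-Br5 to be greatly stretched at the saddle point because considerable ionisation would be needed. The forecaster reasoned that benzylic looseness and the substituted nitrogen should keep N3-C7 fairly advanced but well above its final length.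

What has to be known before any of this can be tested? The origin of the numbers comes next.

Behind both energies and geometries stands OrbMol v2, which is a neural network potential. Gas-phase electronic energy is meant, measured from the partners' complex, unless said otherwise.

How high is the barrier? The step has a barrier that comes to 28.1 kcal/mol. The blind guess of 21.0 kcal/mol for the barrier came out 7.1 kcal/mol too low. The path started from a single initial conformer.

How far has each bond changed at the saddle point? GFN2-xTB gave both the charges and the Wiberg bond orders. The forming bond shows an N3-C7 bond order of 0.37 at the saddle, and the breaking bond shows a C7-Br5 bond order of 0.43.

Those are orders; what of the distances? A stretch means nothing until its reference is known. The fluorobenzyl bromide supplies a C7-Br5 distance of 1.97 Å at the reactant end. Beside that reference stands a C7-Br5 distance of 2.61 Å at the saddle. The guess of 2.50 Å for C7-Br5 ended up 0.11 Å too short.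

The forming bond needs a reference as well, and the product supplies an N3-C7 distance of 1.53 Å at the product end. Beside it stands an N3-C7 distance of 1.95 Å in the transition structure. The forecast of 2.10 Å for N3-C7 ended up 0.15 Å too long. The potential was fitted to ωB97M-V/def2-TZVPD.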